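`CO[C:2]([CH:4]=[CH2:5])=[CH2:9].O=C[C:6](F)=[CH2:8]`

What does it do to this cycloaddition when the group on C2 of the diene is methoxy in one member and methyl in the other? The methoxy member is drawn as `CO[C:2]([CH:4]=[CH2:5])=[CH2:9].O=C[C:6](F)=[CH2:8]>>CO[C:2]1=[CH:4][CH2:5][CH2:8][C@@:6](F)(C=O)[CH2:9]1`, and the methyl member as `C[C:2]([CH:4]=[CH2:5])=[CH2:9].O=C[C:6](F)=[CH2:8]>>C[C:2]1=[CH:4][CH2:5][CH2:8][C@@:6](F)(C=O)[CH2:9]1`. The partner is the same in both, `[CH2:8]=[C:6](F)C=O`, with fluorine and the formyl group on C6.

The drawings have to be read before any number is worth asking for. C5 and C9 are the two ends of the diene, C8 and C6 the two carbons of the partner's double bond. Two bonds form, C5-C8 and C9-C6, and a ring of six atoms closes in the product. C2-C9, C4-C5 and C6-C8 each drop to a single bond, and C4-C2 rises to a double bond. The varied group stands on C2. C2 forms neither new bond, and it is bonded directly to C9, an atom that does. Nothing else differs between the two reactions.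

That leaves several things to be known. How high is the barrier in each member? What happens at C9 at the transition state? Which new bond has come further in each? Where does each step end?

The barrier comes first, and it needs a convention: unless the sentence names something else, read every energy as electronic energy at ωB97M-V/def2-TZVP on geometries from B3LYP-D3(BJ)/def2-SVP in the gas phase and every barrier as measured from the separated molecules. Each member's transition state is the exo one; the endo paths are not compared here. In the calculation the methoxy member has a barrier of 19.1 kcal/mol in electronic energy above the separated molecules at ωB97M-V/def2-TZVP//B3LYP-D3(BJ)/def2-SVP in the gas phase for the methoxy member. The methyl member comes to a barrier of 18.1 kcal/mol in electronic energy above the separated molecules at ωB97M-V/def2-TZVP//B3LYP-D3(BJ)/def2-SVP in the gas phase for the methyl member. Set side by side, the barrier in electronic energy above the separated molecules at ωB97M-V/def2-TZVP//B3LYP-D3(BJ)/def2-SVP in the gas phase of the methoxy member lies 1.1 kcal/mol above that of the methyl member.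

A gap between two barriers leaves the transition states still to be inspected, one atom and one bond at a time. For that work, the bond orders are of Wiberg's kind, in the IAO basis and the charges are IAO charges, at B3LYP-D3(BJ)/def2-SVP. The varied group stands next to C9, and C9 is the atom to look at. What charge does it carry? The charge on C9 at the transition state of the methoxy member, -0.34 e, is more negative than that at the transition state of the methyl member, -0.27 e.

That atom belongs to the new bond C9-C6. Has this bond come as far as C5-C8 in each member? C5-C8 is further along than C9-C6 at the transition state of the methoxy member, and C5-C8 is further along than C9-C6 at the transition state of the methyl member.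

Does the contrast reach beyond C9? The remaining quantities at the saddle point need checking: the progress of the two forming bonds, the charges on the other reacting carbons, the evenness of the bond changes. The two members are about the same in the mean share of their change in bond order that the two forming bonds have made, the charge on C5, the charge on C8, the charge on C6 and the synchronicity, all at the transition state. Where on the path do the saddle points stand? The transition state is early in both members.

And where does each step finish, once the ring has closed? The reaction energy in electronic energy between the separate, relaxed molecules of the two sides at ωB97M-V/def2-TZVP//B3LYP-D3(BJ)/def2-SVP in the gas phase for the methyl member, -50.1 kcal/mol, and that for the methoxy member, -49.7 kcal/mol, are about the same.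

One check remains, on the method that produced the geometries: how do the two barriers read there? The barrier in electronic energy above the separated molecules at B3LYP-D3(BJ)/def2-SVP in the gas phase for the methyl member, 10.4 kcal/mol, and that for the methoxy member, 11.4 kcal/mol, are about the same.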